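What sits at the reacting atoms, straight from the drawing: `O=[C:5]1[CH2:1][C:6](c2ncco2)=[C:2](c2ccccc2)[CH2:7][O:4]1>>O=[C:5]=[O:4].c1ccc([C:2]([C:6](c2ncco2)=[CH2:1])=[CH2:7])cc1`. C6 carries an oxazole ring, attached through the ring carbon between its nitrogen and its oxygen. C2 carries a phenyl ring. C1 and C7 are methylene carbons, each with two hydrogens: C1 stands next to C6, on the oxazole side, and C7 stands next to C2, on the phenyl side. C5 is the carbonyl carbon of a cyclic ester, and O4 is the ester's ring oxygen.

The step drawn here, read from left to right, is a retro-hetero-Diels-Alder loss of carbon dioxide from a 3,6-dihydro-2-pyranone to a diene.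

The core of the reactant is a six-membered ring. Going round it: C5 is bonded to O4, O4 to C7, C7 to C2, C2 to C6 by the ring's double bond, C6 to C1, and C1 back to C5. The carbonyl oxygen carries no label and stays on C5 throughout.

Two bonds break, both of them ring bonds: C1-C5 breaks and C7-O4 breaks. That cuts the ring into two pieces, a unit of one carbon and two oxygens and a chain of four carbons running C1, C6, C2, C7. O4-C5 rises to a double bond, and this gives carbon dioxide. In the diene `[CH2:7]=[C:2]([C:6](=[CH2:1])c1ncco1)c1ccccc1`, C1-C6 rises to a double bond, C2-C7 rises to a double bond, and C6-C2 drops to a single bond. C1 and C7 are now methylene ends, and the oxazole ring on C6 and the phenyl ring on C2 stand on the two inner carbons.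

Both barriers are electronic energies in the gas phase, counted from the reactant at its lowest located minimum, on geometries from B3LYP-D3(BJ)/def2-SVP. 42.1 kcal/mol at B3LYP-D3(BJ)/def2-SVP, 48.6 kcal/mol at ωB97M-V/def2-TZVP: this step's barrier moves by +6.5 kcal/mol between the two. In its class, 476 steps computed alike, the same change comes to +5.8 kcal/mol in the median and to between +4.9 kcal/mol and +7.3 kcal/mol in eight of ten: this step lies inside that span. In eight of ten or more of these steps the class's median, added to the barrier at B3LYP-D3(BJ)/def2-SVP, gave the barrier at ωB97M-V/def2-TZVP to within 1.5 kcal/mol: on a next step of the class computed alike allow for that much. This step's own sum, 47.9 kcal/mol, misses its barrier at ωB97M-V/def2-TZVP by 0.7 kcal/mol: within the allowance.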